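Two bonds have to be made in `Clc1ccc(/[CH:2]=[S+:4]/[O-:1])cc1.CS[C:8]#[C:7]C>>CS[C:8]1=[C:7](C)[C@H:2](c2ccc(Cl)cc2)[S:4][O:1]1`: C2-C7 and O1-C8. As drawn, from left to right, this step is a 1,3-dipolar cycloaddition of a sulfine (a thiocarbonyl oxide) to an alkyne. This sulfine has two forms, and this step starts from the one with the larger group on carbon across from the oxygen; its barrier and reaction energy count from that form alone.

What are you looking at on the left? The sulfine is a chain of three atoms: C2, S4 and O1. C2 carries one hydrogen and a para-chlorophenyl group and is drawn with a double bond to S4. S4 bears a positive formal charge and O1 a negative one. And its partner? That is an alkyne with a methyl group on C7 and a methylthio group on C8.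

What happens to the multiple bonds already drawn? C2-S4 drops to a single bond. C7-C8, a triple bond in the alkyne, is a double bond in the product.

What do you get on the right? You get a five-membered ring, drawn without formal charges, with C2, S4, O1, C8 and C7 in that order around it. Now look at what each ring carbon holds. C8 has O1, the sulfur of the methylthio group and its double bond to C7. C7 has its methyl group, C2 and that same double bond. C2 has four different partners: hydrogen, the para-chlorophenyl group, S4 and C7. The product is drawn with one defined configuration at that carbon.

All barriers rest on electronic energies from B3LYP-D3(BJ)/def2-SVP; the zero of every barrier is the separated molecules; every structure stays as optimised in the gas phase; a solvent model changes the energy alone. In the gas phase this step's barrier is 6.3 kcal/mol; in a conductor-like polarizable continuum model of toluene it is 8.1 kcal/mol; the shift with the change of medium is +1.8 kcal/mol. Across the 695 steps counted in this class, the barrier shifts by a median of +1.7 kcal/mol, in eight of ten steps by +0.9 kcal/mol to +2.3 kcal/mol; this step is one of the counted; it lies within that span. For a further step that belongs to this class, add 1.7 kcal/mol to the value in the gas phase, and the result estimates that step's barrier in the conductor-like model of toluene; the margin that goes with the estimate is 0.8 kcal/mol, the farthest that the span runs from its median; the margin is on the shift alone, not on how true the continuum model is. Taking this step as the case, 6.3 kcal/mol plus 1.7 kcal/mol is 8.0 kcal/mol, while the conductor-like model of toluene gives 8.1 kcal/mol; the two lie 0.1 kcal/mol apart, inside the margin; without the 1.7 kcal/mol of the rule the gap is 1.8 kcal/mol. A basis as small as def2-SVP describes oxidised sulfur poorly. B3LYP-D3(BJ)/def2-SVP puts this step's gas-phase barrier too low: on the same geometries ωB97M-V/def2-TZVP gives 17.6 kcal/mol.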